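Student: How does `[CH3:9][N:5]1C[C@H:4]1C#N` manage to give off a hydrogen molecule in a single elementary event, and what do the atoms look like on the way?

Tutor: Start with the bookkeeping of bonds. One bond has to be made, H9-H4, the new bond of the hydrogen molecule. Two bonds have to be given up: C9-H9 breaks at the methyl group on nitrogen, and C4-H4 breaks at the ring carbon that carries the cyano group. With labels the reactant is `N#C[C@@H:4]1C[N:5]1[CH3:9]`. Follow the chain of reacting atoms: H9 sits on C9, C9 is bonded to N5, N5 is bonded to C4, and C4 holds H4. Once H9 and H4 meet, these atoms close a ring of five members, and that ring is the shape of the transition state. The products are `[H][H]` and `[CH2-:9][N+:5]1=[C:4](C#N)C1`. In the second of these the drawing places a negative formal charge on C9, a positive one on N5, and a double bond between N5 and C4, while the three-membered ring and the cyano group are still there.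

The drawings leave several things open. Where on the path does the transition state lie? How high is it? Do the two carbon-hydrogen bonds give way while the hydrogen-hydrogen bond is made, or do these events come one by one?

Two conventions are needed for what comes next. On the energies, what follows is electronic energy at B3LYP-D3(BJ)/def2-SVP in the gas phase wherever nothing else is named, with each barrier counted from the minimum at the reactant end of the path. On the bonds, by bond order is meant the Wiberg bond order in the IAO basis.

Take the question of sequence at once. The calculation finds that along the path C9-H9 and H9-H4 change together. For the hydrogen on the ring carbon it finds that along the path C4-H4 and H9-H4 change together.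

Now walk along the path and stop at the top of the profile. Look at the two hydrogens there: how close have they come to each other, and how long have their bonds to carbon grown? According to the calculation, 51% into the stretch of the path in which the bonds change, the electronic energy at B3LYP-D3(BJ)/def2-SVP in the gas phase stands at 77.4 kcal/mol above the minimum at the reactant end of the path; H9-H4 is 0.90 Å long (bond order 0.68), C9-H9 is 1.85 Å long (0.25), C4-H4 is 1.72 Å long (0.26). That stop is the saddle point itself, and the transition state lies at 51% of the stretch of the path in which the bonds change.

How high is the climb, then? On the path's own surface the calculation gives a 77.4 kcal/mol barrier in electronic energy above the minimum at the reactant end of the path at B3LYP-D3(BJ)/def2-SVP in the gas phase. A single-point energy on the same geometries gives an 87.8 kcal/mol barrier in electronic energy above the minimum at the reactant end of the path at ωB97M-V/def2-TZVP//B3LYP-D3(BJ)/def2-SVP in the gas phase.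

Beyond the saddle point, keep your eye on the same three distances and on the energy. What remains between each carbon and the hydrogen it used to hold, and what does the pair of hydrogens look like near the end of the stretch? The calculation shows that 95% into the stretch of the path in which the bonds change, the electronic energy at B3LYP-D3(BJ)/def2-SVP in the gas phase stands at 70.4 kcal/mol above the minimum at the reactant end of the path; H9-H4 is 0.78 Å long (bond order 0.92), C9-H9 is 2.32 Å long (0.05), C4-H4 is 2.14 Å long (0.06).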